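The first thought on seeing these structures goes to the six carbons that carry the whole change: `c1ccc(C[C@H:5]([CH2:6][CH:4]=[CH2:1])[CH:9]=[CH2:2])cc1>>c1ccc(C/[CH:5]=[CH:9]\[CH2:2][CH2:1][CH:4]=[CH2:6])cc1`. As drawn, from left to right, this step is a Cope rearrangement. In the reactant C5 bears a hydrogen, a benzyl group, a vinyl arm made of C9 and C2, and an allyl arm made of C6, C4 and C1. Both arms end in a methylene carbon, C1 on one side and C2 on the other, and these two ends are the atoms that join. As drawn, C1-C2 forms and C6-C5 breaks. C4-C6 and C5-C9 each rise to a double bond, and C1-C4 and C9-C2 each drop to a single bond. The product keeps one vinyl end, made of C4 and C6, and gains an internal double bond between C5 and C9. That internal double bond is drawn cis, with the benzyl group on C5 and the new chain on C9. The phenyl ring stands one carbon away from C5, outside the six carbons that react.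

The forecaster reasoned that such a distant phenyl ring could not conjugate with the reacting carbons, so its electronic influence would be weak. The forecaster argued that its main role should be conformational. It reasoned that an alkyl group on C5 should slightly weaken the breaking bond and modestly lower the barrier relative to the unsubstituted parent. The forecaster inferred from the cis double bond that the benzyl group would sit pseudo-axial in the reacting ring, which should cost a little. The forecaster thought the shift of six electrons would carry an intrinsic cost. It reasoned that organising a flexible diene into a compact cyclic array should add an entropic penalty. The forecaster concluded that these four contributions would combine into its estimate of the barrier. For the partial bonds, one would expect C1-C2 and C6-C5 to be long and nearly equal at the transition state, with the forming bond a little longer than the breaking one. The forecaster expected the transition state as a whole to be central.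

What follows is free energy (low modes after Grimme, 1 M) at ωB97M-V/def2-TZVP on geometries from B3LYP-D3(BJ)/def2-SVP in the gas phase, with each barrier counted from the reactant at its lowest located minimum, wherever nothing else is named. The saddle point between the two structures has a single imaginary frequency of 493i cm-1, and the path runs in one stage. The height of that saddle point comes next. One set of structures, the saddle point and the minima on both sides as optimised at B3LYP-D3(BJ)/def2-SVP, gives a barrier in free energy (low modes after Grimme, 1 M) above the reactant at its lowest located minimum in the gas phase of 33.6 kcal/mol at B3LYP-D3(BJ)/def2-SVP, 35.7 kcal/mol at B3LYP/6-31G(d), 37.1 kcal/mol at M06-2X/6-311+G(d,p), 36.8 kcal/mol at M06-2X/6-31G(d) and 39.9 kcal/mol at ωB97M-V/def2-TZVP. The blind forecast of 35.0 kcal/mol for the barrier in free energy (low modes after Grimme, 1 M) above the reactant at its lowest located minimum at ωB97M-V/def2-TZVP//B3LYP-D3(BJ)/def2-SVP in the gas phase turned out 4.9 kcal/mol too low. Between the two ends of the path the calculation places a reaction energy that comes to 0.7 kcal/mol in free energy (low modes after Grimme, 1 M) between the reactant and the product, each at its lowest located minimum at ωB97M-V/def2-TZVP//B3LYP-D3(BJ)/def2-SVP in the gas phase. The continuum models come next. Going from the gas phase to the SMD (solvation model based on density) continuum model of acetonitrile at B3LYP-D3(BJ)/def2-SVP, in electronic energy, moves the barrier, counted from the reactant at its lowest located minimum, by 0.3 kcal/mol: the two values count as about the same. Going from the gas phase to the SMD (solvation model based on density) continuum model of toluene at B3LYP-D3(BJ)/def2-SVP, in electronic energy, moves the barrier, counted from the reactant at its lowest located minimum, by 0.3 kcal/mol: the two values count as about the same.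

The reacting atoms form a ring of six atoms at the saddle point, and the calculation has them in a chair. Within that ring the optimised structure shows C1-C2 measuring 2.10 Å at the transition state, on the way to C1-C2 measuring 1.55 Å at the product end of the path. The blind forecast of 2.05 Å for C1-C2 at the transition state turned out 0.05 Å too short, which counts as a hit. The bond that breaks appears as C6-C5 measuring 1.56 Å at the reactant end of the path and as C6-C5 measuring 2.10 Å at the transition state. The forecast of 1.97 Å for C6-C5 turned out 0.13 Å too short, which counts as a hit. C1-C2 at the transition state, 2.10 Å, and C6-C5, 2.10 Å, are about the same.

The charges are IAO charges and the bond orders are of Wiberg's kind, in the IAO basis, at B3LYP-D3(BJ)/def2-SVP. The methylene carbon of the allyl arm appears as C1 with a charge of -0.29 e at the reactant end of the path and as C1 with a charge of -0.26 e at the transition state. Its counterpart on the vinyl arm appears as C2 with a charge of -0.29 e at the reactant end of the path and as C2 with a charge of -0.26 e at the transition state. The two carbons of the breaking bond complete the set, first with C6 with a charge of -0.23 e at the reactant end of the path and C6 with a charge of -0.26 e at the transition state, then with C5 with a charge of -0.08 e at the reactant end of the path and C5 with a charge of -0.10 e at the transition state. The two partial sigma bonds carry C1-C2 with a bond order of 0.46 and C6-C5 with a bond order of 0.45. Along the allyl arm the saddle point has C4-C6 with a bond order of 1.44 and C1-C4 with a bond order of 1.45. Between C5 and C2 the chain has C5-C9 with a bond order of 1.41 and C9-C2 with a bond order of 1.45. How far the two main bonds have come is the remaining question. C1-C2 has covered 47% of the way to its product bond order, and C6-C5 has covered 53% of the way to its product bond order. The two forming and breaking bonds have made 50% of their change in bond order on average. The saddle point also shows a synchronicity of 0.94 at the transition state. The blind forecast that the transition state would be central holds: this is a central transition state.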